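How far does the barrier of this step depend on the kind of calculation, and what do I allow for on the next step like it?

Let us begin with the reaction as drawn, `C=[CH:9][CH:3](C)[C:8](N)=[O:5]>>C=[CH:9][O:5]/[C:8](N)=[CH:3]\C`, and read off which groups sit on the reacting atoms. Its class: steps of two public data sets, computed anew, in which bonds between the same elements form, break and change their order in the same pattern.

The reactant is a primary amide. Its carbonyl carbon, C8, bears an amino group and is double-bonded to O5. Next to it stands C3, a saturated carbon with four neighbours: C8, a methyl group, one hydrogen and C9. C9 is the inner carbon of a vinyl group: it carries one hydrogen and a double bond to a methylene end. O5 has C8 as its one neighbour. The chain of reacting atoms runs C9, C3, C8, O5.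

The C3-C9 bond breaks, and the vinyl group leaves C3. The C9-O5 bond forms, joining C9 to the oxygen at the other end of the chain. C3-C8 rises to a double bond, and C8-O5 drops to a single bond. At the saddle point the reacting atoms C3, C8, O5 and C9 form a ring of four atoms.

New in the product are an oxygen that bears two carbons, C8 and C9, and a carbon-carbon double bond between C3 and C8, drawn with O5 and the methyl group on the same side. C3 now bears the methyl group and one hydrogen, and C8 keeps its amino group. The double bond from C9 to its methylene end stands in both structures.

Counted from the minimum at the reactant end of the path: electronic energies, gas phase, geometries from B3LYP-D3(BJ)/def2-SVP throughout. This step's barrier reads 81.8 kcal/mol at B3LYP/def2-SVP and 82.3 kcal/mol at B3LYP-D3(BJ)/def2-SVP, a move by +0.5 kcal/mol. In its class, 241 steps computed alike, the same change comes to +0.3 kcal/mol in the median and to between -0.4 kcal/mol and +0.7 kcal/mol in eight of ten: this step lies inside that span. Between B3LYP/def2-SVP and B3LYP-D3(BJ)/def2-SVP the class's median move is small, +0.3 kcal/mol: on a next step of this class computed alike it is the allowance that counts: 0.7 kcal/mol around the barrier at B3LYP/def2-SVP with the median added, as in eight of ten or more of these steps. For this step the sum is 82.1 kcal/mol and the barrier at B3LYP-D3(BJ)/def2-SVP 82.3 kcal/mol: 0.2 kcal/mol apart, within the allowance; without the median added the miss is 0.5 kcal/mol; this step is itself among the 241 steps counted.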